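Student: When the formyl hydrogen of this oxazole aldehyde moves over to the oxygen, where on the path does the molecule reach its top, and how high is that?

Tutor: Start with the drawing. The reactant is `c1coc([CH:6]=[O:5])n1`. C6 is the formyl carbon. It carries H6, it is double-bonded to O5, and its remaining bond goes to the ring carbon that sits between the ring oxygen and the ring nitrogen of a five-membered ring. The product is `C1=COC(=[C+:6][OH:5])[N-]1`. There the former H6 sits on O5, C6 is drawn with a positive charge and a double bond to the ring carbon, and the ring nitrogen is drawn with a negative charge. Reading one drawing against the other, C6-H6 breaks and O5-H6 forms. The bond O5-C6 drops to a single bond. The three reacting atoms, C6, O5 and H6, make a three-membered ring at the transition state.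

Now to what somebody would expect who had only these drawings. The forecaster reasoned that the product would lie high above the aldehyde, so the transition state should look like the product side and be late. It thought that a hydrogen shift through so tight a ring would be costly. The forecaster argued that the oxazole ring would steady the developing positive carbon and should take something off the barrier. It reasoned that C6-H6 would have to lengthen before O5 could engage H6, so the breaking was expected to run ahead of the forming. The forecaster pictured no intermediate and expected one pass over one transition state.

Two conventions, and then we walk. On energies, barriers are counted from the minimum at the reactant end of the path; unless something else is named they are given in electronic energy, in the gas phase, at B3LYP-D3(BJ)/def2-SVP. On the bonds, the bond orders are of Wiberg's kind, in the IAO basis.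

Look at H6 near the start of the stretch and ask how it stands between its two partners: 14% into the stretch of the path in which the bonds change, the electronic energy at B3LYP-D3(BJ)/def2-SVP in the gas phase stands at 81.4 kcal/mol above the minimum at the reactant end of the path; O5-H6 is 1.30 Å long (bond order 0.17), C6-H6 is 1.19 Å long (0.70). The top of the path comes next, and the transition state comes at 33% of the stretch of the path in which the bonds change. For its height the calculation gives a barrier of 85.9 kcal/mol in electronic energy above the minimum at the reactant end of the path at B3LYP-D3(BJ)/def2-SVP in the gas phase. With the second functional on the same geometries the calculation gives a barrier of 83.8 kcal/mol in electronic energy above the minimum at the reactant end of the path at ωB97M-V/def2-TZVP//B3LYP-D3(BJ)/def2-SVP in the gas phase. Against the estimate, the blind forecast of 74.0 kcal/mol for the barrier in electronic energy above the minimum at the reactant end of the path at B3LYP-D3(BJ)/def2-SVP in the gas phase came out 11.9 kcal/mol too low.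

On where the top lies: the blind forecast that the transition state would be late does not hold: judged by how far the bond changes have come, the transition state is central.

Then the sequence of the two bonds to H6. The calculation shows that C6-H6 reaches half of its change at 37% of the stretch of the path in which the bonds change, and that O5-H6 reaches half of its change at 44% of that stretch. On the sequence: the blind forecast that C6-H6 would change before O5-H6 along the path has the numbers leaning for it: they put C6-H6 ahead, though not by enough on every measure for a firm call.

Now go on toward the product end and look at the same two distances again. There, 90% into the stretch of the path in which the bonds change, the electronic energy at B3LYP-D3(BJ)/def2-SVP in the gas phase stands at 64.5 kcal/mol above the minimum at the reactant end of the path; O5-H6 is 0.98 Å long (bond order 0.76), C6-H6 is 1.56 Å long (0.06).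

Is there a resting place anywhere between the two ends? On the course of the path: the blind forecast that the path would run in one stage holds: the path runs in one stage.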